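Problem: for the rearrangement `[H]/N=[C:9](/C)[C:3](=O)[CH:7]=[C:5](C)C>>[H]/N=[C:9](/C)[C:5](C)(C)[CH:7]=[C:3]=O`, how high is the barrier, and where between the two sides does the transition state stand? On the convention for the answer: the level is B3LYP-D3/TZVP in the gas phase and the energies are given in electronic energy, unless something else is named; a barrier is counted from the reactant as the data set optimised it on its own. The RGD1 data set reports no path followed from this saddle point at a DFT level; it assigned the saddle point to this reaction with a trained classifier; the energies, at B3LYP-D3/TZVP, are the set's own, and the bond orders and charges are ours, at B3LYP-D3(BJ)/def2-SVP on the set's geometries.

Solution. Begin with the drawn structures. In the reactant, C9 is the imine carbon; it bears a methyl group and is bonded to the carbonyl carbon C3. C3 is bonded to C7, and C7 is doubly bonded to C5, which bears two methyl groups. In the product, C9 sits on C5, which now has four carbon neighbours, while C3 keeps its oxygen and is doubly bonded to C7, which makes a ketene end. Four bonds therefore change. C9-C5 forms. C3-C9 breaks. C3-C7 rises to a double bond. C5-C7 drops to a single bond. The imine carbon is exchanged from one terminus of the three-carbon unit C3, C7, C5 to the other, and the reacting atoms C9, C3, C7 and C5 form a ring of four atoms at the transition state.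

What would one expect from the structures alone? The forecaster reasoned that a carbon group shifting over a three-atom allylic unit should have no smooth saddle point, and it thought that this would make the barrier large. It reasoned that the migrating carbon could spread the cost of the partly broken bond into its imine unit, so that the barrier should come out below that of an alkyl shift. The forecaster thought that bond formation at the doubly methylated carbon would add something to the barrier again. The forecaster pictured C9 bridging both termini with two stretched partial bonds. It judged the ketene product to be of high energy, so the saddle point should stand toward the product side, and the breaking bond was expected to be the longer of the two.

Now the height. The calculation gives a 76.4 kcal/mol barrier in electronic energy at B3LYP-D3/TZVP in the gas phase (above the reactant as the data set optimised it on its own). On the barrier: the blind forecast of 43.0 kcal/mol for the barrier in electronic energy at B3LYP-D3/TZVP in the gas phase (above the reactant as the data set optimised it on its own) lies 33.4 kcal/mol under the calculated value. For the balance between the two sides the calculation gives a reaction energy in electronic energy at B3LYP-D3/TZVP in the gas phase (between the molecules of the two sides, each as the data set optimised it on its own) that comes to 8.3 kcal/mol. The way back from the ketene has a 68.1 kcal/mol reverse barrier in electronic energy at B3LYP-D3/TZVP in the gas phase (above the product as the data set optimised it on its own).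

Next the geometry of the four-membered ring. The calculation finds that C9-C5 at the transition state, 2.19 Å, is longer than C3-C9, 1.94 Å. The forecaster's guess that the breaking bond would be the longer of the two did not hold. On the forming bond: the blind forecast of 2.10 Å for C9-C5 at the transition state is 0.09 Å shorter than the calculated value and counts as a hit. On the breaking bond: the forecast of 2.25 Å for C3-C9 is 0.31 Å longer than the calculated value.

How far has each bond changed? For the measures used, charges are IAO charges and bond orders are Wiberg bond orders in the IAO basis, at B3LYP-D3(BJ)/def2-SVP on the data set's geometries. The calculation gives C9-C5 with a bond order of 0.36 at the transition state and C3-C9 with a bond order of 0.46. In shares of the whole change, C9-C5 stands at 38% of its change in bond order, and C3-C9 stands at 51% of its change in bond order. The two bonds of the three-carbon unit appear as C3-C7 with a bond order of 1.47 and C5-C7 with a bond order of 1.20. For the four changes as a set the calculation gives a synchronicity of 0.85 at the transition state.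

What remains is the position of the saddle point. By the calculation, on average the two forming and breaking bonds stand at 45% of their change in bond order at the transition state, and the saddle point is central.

In short: a barrier of 76.4 kcal/mol in electronic energy at B3LYP-D3/TZVP in the gas phase (above the reactant as the data set optimised it on its own); a central transition state.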